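In `C/[N:1]=[CH:2]/[CH-:9][N+:6]#[C:5]c1ccc([N+](=O)[O-])cc1>>C[n:1]1[cH:2][cH:9][n:6][c:5]1-c1ccc([N+](=O)[O-])cc1`, a methyl group sits on N1 and a para-nitrophenyl group on C5, while C2 and C9 each bear one hydrogen. As drawn, from left to right, this step is a ring closure of a C-imidoyl nitrile ylide to an imidazole. The reactant is an open chain of five atoms, running N1, C2, C9, N6, C5. N1 is doubly bonded to C2, which is singly bonded to C9. C9 carries the formal negative charge and N6 the formal positive charge, and N6 is triply bonded to C5. As drawn, the two ends of that chain each have two neighbours: N1 holds the methyl carbon and C2, and C5 holds N6 and the ring carbon of the para-nitrophenyl group. The product is an imidazole whose ring consists of N1, C2, C9, N6 and C5. The new ring has five members. One bond is new on the product side: C5-N1 forms, joining the two chain ends. No bond is gone. In a Kekulé drawing of the product, C2-N1 drops to a single bond, C9-C2 rises to a double bond, and C5-N6 drops to a double bond. N1 and C5 each have three neighbours there. The formal charges on C9 and N6 are absent from the product. Both levels are run on one set of geometries, from B3LYP-D3(BJ)/def2-SVP; reaction energies are differences between the reactant and the product, each at its lowest located minimum; electronic energies in the gas phase are used throughout. This step's reaction energy is -58.3 kcal/mol at B3LYP-D3(BJ)/def2-SVP and -55.6 kcal/mol at B3LYP-D3(BJ)/def2-TZVP: the reaction energy shifts by +2.7 kcal/mol. Among the 77 steps counted for this class, the shift has a median of +2.9 kcal/mol, eight of ten from +2.5 kcal/mol to +3.7 kcal/mol; among those counted, this step lies inside that span. Given a further step of the class, the reaction energy at B3LYP-D3(BJ)/def2-TZVP is estimated as the one at B3LYP-D3(BJ)/def2-SVP plus 2.9 kcal/mol, allowing 0.8 kcal/mol, that span's farthest reach from its median; that margin is on the change of level alone. Worked on this step, -58.3 kcal/mol plus 2.9 kcal/mol makes -55.4 kcal/mol; the calculation at B3LYP-D3(BJ)/def2-TZVP has -55.6 kcal/mol; the two values lie 0.2 kcal/mol apart, inside the margin; the rule aside, 2.7 kcal/mol separates the value at B3LYP-D3(BJ)/def2-SVP from the value at B3LYP-D3(BJ)/def2-TZVP. With the geometries unchanged, a better level, ωB97M-V/def2-TZVP, gives this step a reaction energy of -67.9 kcal/mol.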